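`C[SiH:7](C)[CH2:4][CH:3]=[O:1]>>C[SiH:7](C)[O:1][CH:3]=[CH2:4]`

`COC(OC)[C:3](=[O:1])[CH2:4][SiH:7](C)C>>COC(OC)[C:3]([O:1][SiH:7](C)C)=[CH2:4]`

As drawn, from left to right, either reaction is a 1,3-shift of a silyl group from carbon to oxygen.

In both members the reacting chain is the same: a silicon atom, Si7, bearing one hydrogen and two methyl groups, is bonded to the methylene carbon C4; C4 is bonded to the carbonyl carbon C3; and C3 carries the carbonyl oxygen O1. Si7-O1 forms and Si7-C4 breaks. C3-O1 drops to a single bond, and C4-C3 rises to a double bond. The one group that is changed stands on C3. The reactant of the hydrogen member is an aldehyde: C3 carries a hydrogen atom. The reactant of the dimethoxymethyl member is a ketone: C3 carries a dimethoxymethyl group, a carbon bearing one hydrogen and two methoxy groups. As drawn, no bond to another atom forms or breaks at C3 itself; it lies next to O1, where silicon arrives, and next to C4, where silicon departs. Each product is a silyl enol ether, with O1 linking Si7 to C3 and with C4 as a terminal methylene carbon. The group on C3 is carried over unchanged into each product.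

The barriers are given at B3LYP-D3(BJ)/def2-SVP, in the gas phase, all of them; either member's barrier starts from the reactant at its lowest located minimum; one set of geometries, from B3LYP-D3(BJ)/def2-SVP, serves both kinds of energy, and the harmonic frequencies come from there too; a gap is called only where it is larger than 1.0 kcal/mol; for the free energies every molecule counts as an ideal gas at 1 atm and 298.15 K.

For the hydrogen member the barrier in electronic energy is 35.0 kcal/mol, for the dimethoxymethyl member it is 38.4 kcal/mol; between the two lies a gap of 3.4 kcal/mol, the hydrogen member being the lower.

In free energy, the hydrogen member has a barrier of 35.3 kcal/mol and the dimethoxymethyl member one of 38.0 kcal/mol, a gap of 2.7 kcal/mol with the hydrogen member as the lower.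

The change from electronic energy to free energy moves the hydrogen member's barrier by +0.3 kcal/mol and the dimethoxymethyl member's by -0.4 kcal/mol; the gap between the two, counted as the dimethoxymethyl member's barrier less the hydrogen member's, changes from +3.4 kcal/mol to +2.7 kcal/mol, by 0.7 kcal/mol.

For the 196 pairs counted in this class, which 185 reactions make up, by size, the median move is 0.4 kcal/mol for a barrier and 0.5 kcal/mol for a gap, and eight gaps of ten move by 0.9 kcal/mol or less; of the 127 pairs whose gap is called in electronic energy, the order in free energy is the same in 105, the reverse in none and too close to call in 22; the count takes in this pair too.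

Where a further pair of the class comes in, the gap in electronic energy stands for the gap in free energy, give or take 0.9 kcal/mol in eight cases of ten; a barrier's own median move, 0.4 kcal/mol, does not exceed a gap's 0.5 kcal/mol; how true the harmonic treatment is lies outside these numbers.

With 0.7 kcal/mol, the move of this pair's gap lies within the allowance of 0.9 kcal/mol; the order of the two holds, with the hydrogen member the lower in electronic energy as in free energy.

How often such an estimate holds was counted on some computed cases of the class; for further cases it may hold less often.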